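What barrier and what reaction energy do four levels of theory give for the step `COC(=O)[N:6]=[N+:1]=[N-:5].C1COC(C[C:9]#[CH:7])O1>>COC(=O)[n:6]1[n:1][n:5][c:9](CC2OCCO2)[cH:7]1` on one set of optimised structures?

Two bonds have to be made, N6-C7 and N5-C9, and the drawing marks none as broken outright. C7-C9 starts as the triple bond of `[CH:7]#[C:9]CC1OCCO1` and ends as a bond of the new ring. N1-N5 starts as the terminal nitrogen-nitrogen double bond of `COC(=O)[N:6]=[N+:1]=[N-:5]` and N1-N6 as the inner one, and both likewise end inside that ring. The ester group stands on N6, the side chain with its ring of two oxygens and three carbons stands on C9, and C7 carries the hydrogen. The product `COC(=O)n1cc(CC2OCCO2)nn1` holds a new five-membered ring of three nitrogens and two carbons. The step drawn here, read from left to right, is a 1,3-dipolar cycloaddition of an azide to an alkyne.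

The saddle point and the minima on both sides were optimised at B3LYP-D3(BJ)/def2-SVP in the gas phase, which makes this the geometry's own level. Every other level named below is a single point on those same structures. Three questions are open. How high is the barrier at the geometry's own level? What does each single-point level give for the barrier and the reaction energy? And what is the shift of each barrier against the geometry's own level?

Unless something else is named, barriers are counted from the separated molecules and given in electronic energy, in the gas phase, at B3LYP-D3(BJ)/def2-SVP. For the step itself, the calculation finds a 14.4 kcal/mol barrier at B3LYP-D3(BJ)/def2-SVP in the gas phase, in electronic energy, above the separated molecules. The passage from reactants to product carries a -70.1 kcal/mol reaction energy at B3LYP-D3(BJ)/def2-SVP in the gas phase, in electronic energy, between the separate, relaxed molecules of the two sides.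

Take B3LYP/6-31G(d) next. Its single point yields a 17.4 kcal/mol barrier at B3LYP/6-31G(d)//B3LYP-D3(BJ)/def2-SVP in the gas phase, in electronic energy, above the separated molecules. For the reaction as a whole, the same single point yields a -65.8 kcal/mol reaction energy at B3LYP/6-31G(d)//B3LYP-D3(BJ)/def2-SVP in the gas phase, in electronic energy, between the separate, relaxed molecules of the two sides. With B3LYP-D3(BJ)/def2-SVP as the reference, B3LYP/6-31G(d)//B3LYP-D3(BJ)/def2-SVP gives a barrier, counted from the separated molecules, that is 3.0 kcal/mol higher, in electronic energy in the gas phase.

Two levels remain, and their names share a basis set. What does M06-2X/def2-TZVP give? The saddle point stands at a 23.8 kcal/mol barrier at M06-2X/def2-TZVP//B3LYP-D3(BJ)/def2-SVP in the gas phase, in electronic energy, above the separated molecules, and the two sides of the step are separated by a -64.8 kcal/mol reaction energy at M06-2X/def2-TZVP//B3LYP-D3(BJ)/def2-SVP in the gas phase, in electronic energy, between the separate, relaxed molecules of the two sides. With B3LYP-D3(BJ)/def2-SVP as the reference, M06-2X/def2-TZVP//B3LYP-D3(BJ)/def2-SVP gives a barrier, counted from the separated molecules, that is 9.4 kcal/mol higher, in electronic energy in the gas phase.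

The same questions go to ωB97M-V/def2-TZVP. Here the saddle point stands at a 21.0 kcal/mol barrier at ωB97M-V/def2-TZVP//B3LYP-D3(BJ)/def2-SVP in the gas phase, in electronic energy, above the separated molecules, and the two sides of the step are separated by a -68.6 kcal/mol reaction energy at ωB97M-V/def2-TZVP//B3LYP-D3(BJ)/def2-SVP in the gas phase, in electronic energy, between the separate, relaxed molecules of the two sides. With B3LYP-D3(BJ)/def2-SVP as the reference, ωB97M-V/def2-TZVP//B3LYP-D3(BJ)/def2-SVP gives a barrier, counted from the separated molecules, that is 6.6 kcal/mol higher, in electronic energy in the gas phase.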